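`C/[N+:5]([O-:7])=[CH:6]/c1ccccc1F.C/[CH:9]=[CH:2]\C=O`

The bonds that have to be made are C6-C2 and O7-C9, and you can find both labelled in `C/[N+:5]([O-:7])=[CH:6]/c1ccccc1F.C/[CH:9]=[CH:2]\C=O>>C[N:5]1[O:7][C@@H:9](C)[C@@H:2](C=O)[C@@H:6]1c1ccccc1F`. Keep your eye on those two pairs of atoms throughout. C6-N5 drops to a single bond, and C2-C9 drops to a single bond as well. The step drawn here, read from left to right, is a 1,3-dipolar cycloaddition of a nitrone to an alkene.

Take the partners one at a time. In `C/[N+:5]([O-:7])=[CH:6]/c1ccccc1F` you see N5 carrying a methyl group and a formal positive charge, and it is bonded to O7, which holds the formal negative charge. C6 is doubly bonded to N5, and it bears a benzene ring with a fluorine on the carbon next to the point of attachment. In `C/[CH:9]=[CH:2]\C=O` the alkene carbons are C2 and C9: C2 bears the formyl group, C9 a methyl group.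

Now draw the joins for yourself: C6 goes to C2, and O7 goes to C9. What you have drawn is `C[C@@H]1ON(C)[C@@H](c2ccccc2F)[C@@H]1C=O`. It holds a five-membered ring with the nitrogen and the oxygen as neighbours. The two carbons bearing the formyl group and the fluorinated benzene ring stand side by side in that ring, and the methyl group from the alkene stands on the ring carbon bonded to oxygen. The transition state on this path is endo, with the formyl group s-cis to the reacting C2-C9 double bond.

You need two conventions for the numbers that come. Unless the sentence names something else, read every energy as electronic energy at B3LYP-D3(BJ)/def2-SVP in the gas phase and every barrier as measured from the complex of the two partners. Also, the charges are IAO charges and the bond orders are of Wiberg's kind, in the IAO basis.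

How far apart are C6 and C2 on the climb, and O7 and C9? At 23% of the stretch of the path in which the bonds change, the electronic energy at B3LYP-D3(BJ)/def2-SVP in the gas phase is 9.3 kcal/mol above the complex of the two partners, with C6-C2 at 2.62 Å (bond order 0.08), O7-C9 at 2.19 Å (0.18).

Where does the transition state lie? The transition state comes at 53% of the stretch of the path in which the bonds change. Now look at C6-C2 and O7-C9 there. At 53% of the stretch of the path in which the bonds change, the electronic energy at B3LYP-D3(BJ)/def2-SVP in the gas phase is 16.3 kcal/mol above the complex of the two partners, with C6-C2 at 2.30 Å (bond order 0.31), O7-C9 at 1.82 Å (0.53).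

How high is the barrier? The calculation gives a barrier of 16.3 kcal/mol at B3LYP-D3(BJ)/def2-SVP in the gas phase, in electronic energy, above the complex of the two partners. Right beside it stands a barrier of 16.9 kcal/mol at ωB97M-V/def2-TZVP//B3LYP-D3(BJ)/def2-SVP in the gas phase, in electronic energy, above the complex of the two partners.

How far have the two forming bonds come at the transition state? Early or late is judged here by the bond orders: on average the two forming bonds have come 45% of their way at the transition state (early under 40%, late over 60%), which makes it central; the place on the way, in per cent of the stretch, is a second measure. The path runs in one stage.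

The path goes on beyond the point at 53% of the stretch of the path in which the bonds change: the energy there is still 26.0 kcal/mol above the minimum at the product end of the path. The step carries a -9.7 kcal/mol reaction energy at B3LYP-D3(BJ)/def2-SVP in the gas phase, in electronic energy, between the minima at the two ends of the path. On the same geometries the more reliable ωB97M-V/def2-TZVP gives this step a reaction energy of -20.6 kcal/mol.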